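What happens when this azide meets this alkyne, and how high is the barrier of the step?

Good question; let us start with the drawing, `C=C[N:5]=[N+:2]=[N-:6].CC[C:3]#[C:1]C(=O)OC>>C=C[n:5]1[n:2][n:6][c:1](C(=O)OC)[c:3]1CC`. The azide is a chain of three nitrogens, N5, N2 and N6, and the vinyl group sits on N5. N2 in the middle carries the formal positive charge, while N6 at the free end carries the formal negative charge and bears no group at all. The alkyne has its triple bond between C3 and C1. C3 carries the ethyl group, and C1 carries the methyl ester group, joined through its carbonyl carbon. The two ends of the azide chain differ, and the two ends of the triple bond differ as well, so two ways of joining them can be drawn. The reaction as drawn takes one of them: N5 meets C3, the carbon with the ethyl group, and N6 meets C1, the carbon with the ester group.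

Now trace the bonds. N5-C3 forms, and N6-C1 forms in the same step. The product is a ring of five atoms with three nitrogens in a row, and it runs N5, N2, N6, C1, C3 and back to N5. In the drawn product the vinyl group stays on N5, the ethyl group stays on C3 and the ester group stays on C1. Vinyl and ethyl therefore stand on neighbouring ring atoms, and the ester group stands on the carbon bonded to N6. The formal charges of the azide are gone from the product as drawn. At the transition state the reacting atoms N5, N2, N6, C1 and C3 form a ring of five atoms. How high does the path climb to reach that saddle point?

Energies are electronic, at B3LYP-D3(BJ)/def2-SVP; the barrier is counted from the complex of the two partners; each number in a solvent rests on single points at the gas-phase geometries and is set against the gas phase; 0.5 kcal/mol or less counts as about the same. For the step as drawn, the calculation gives a barrier of 21.3 kcal/mol in the gas phase. For acetonitrile, the conductor-like model lowers the barrier by 1.2 kcal/mol; SMD lowers it by 1.5 kcal/mol. For toluene, the conductor-like model lowers the barrier by 0.6 kcal/mol; SMD lowers it by 1.1 kcal/mol. Acetonitrile leaves the barrier 0.6 kcal/mol below where toluene leaves it, both in the conductor-like model. Charges are IAO charges. The labelled atoms are N5, N2 and N6 of the azide chain and C3 and C1 of the alkyne as drawn; at them N5-C3 and N6-C1 form, and N5-N2, N2-N6 and C3-C1 change their bond order. At the transition state the labelled atoms bear 0.24 e less charge, signs aside, than at the reactant end of the path. In every 100 steps computed alike whose labelled atoms bear over 0.10 e less charge, signs aside, at the transition state, acetonitrile in the conductor-like model lowers the barrier in 31, raises it in 33 and leaves it about the same in 36: this step belongs to the 31 with the lower barrier; in SMD acetonitrile lowers this step's barrier.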